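In `CC(C)[C:4]1=[CH:7][C@:2](C)([C:5](C)=O)[CH:1]=[CH:6]1>>CC(C)[C:4]1=[CH:6][CH:1]=[C:2](C)[C@H:7]1[C:5](C)=O`, the ring carbon C2 of the reactant carries a methyl group and an acetyl group, the acetyl group being attached through its carbonyl carbon C5. The neighbours of C2 in the ring are C1 and C7, each bearing one hydrogen atom, and C7 is in turn bonded to C4, which bears an isopropyl group. The ring has five carbon atoms, in the sequence C2, C1, C6, C4, C7, and holds two double bonds, C6-C1 and C7-C4, joined through the single bond C4-C6. C6 carries one hydrogen atom. As drawn, from left to right, this step is a [1,5]-sigmatropic shift of an acyl group around a cyclopentadiene ring. The acetyl group moves as a unit from C2 to the adjacent ring carbon C7, with its carbonyl carbon C5 as the atom that changes partners: the bond C5-C2 breaks and the new bond C5-C7 forms. The carbonyl oxygen and the acetyl methyl group are bonded to C5 on both sides of the arrow. Within the ring, the double bonds shift: C7-C4 drops to a single bond, C6-C1 drops to a single bond, C4-C6 rises to a double bond, and C2-C1 rises to a double bond. The product is therefore again a cyclopentadiene ring, with double bonds C4-C6 and C2-C1. C7 is now the ring carbon outside both double bonds, and it carries one hydrogen atom and the acetyl group. C2 keeps its methyl group and is a doubly bonded ring carbon with three carbon neighbours. C4 keeps its isopropyl group, so the acetyl-bearing C7 of the product is flanked by the methyl-bearing C2 and the isopropyl-bearing C4. In the reactant the methyl and acetyl groups share one ring atom, whereas in the product they stand on adjacent ring atoms. The hydrogen atoms stay on their carbons: C1, C6 and C7 each hold one on both sides of the reaction. The drawn stereocentre is C2 in the reactant and C7 in the product. The two bonds at issue on the path are C5-C7 and C5-C2, both at C5. How far a bond has come means the share that it has made of its change in Wiberg bond order between the path's two ends; energies are electronic, at B3LYP-D3(BJ)/def2-SVP, in the gas phase, counted from the minimum at the reactant end of the path. The barrier comes to 19.7 kcal/mol, the reaction energy to -2.5 kcal/mol. The saddle point has C5-C7 at 1.90 Å (bond order 0.44) and C5-C2 at 1.91 Å (bond order 0.43). The 97 steps of its class, computed alike, have a median of 50% for how far the two forming and breaking bonds have come at the saddle point, and eight of ten lie between 48% and 52%; here it is 49% on the mean: this step lies at the lower edge of that span, within a point of its end. Of these steps the half with a reaction energy of -1.7 kcal/mol or under has its saddle points at a median of 49%, the other half at 50%: within a point of each other: in this class the two halves do not part; this step is of the half with the lower reaction energies. The 116 classes computed alike, cut in three by their median reaction energies: in the most downhill third (-107.7 kcal/mol to -31.9 kcal/mol) the classes' saddle points lie at a median of 27%, in the middle third at 40%, in the third at the uphill end (-6.0 kcal/mol to +37.8 kcal/mol) at 51%; this step's class, at -1.7 kcal/mol, is of the last third; for related steps textbooks know this direction, the more downhill the earlier the saddle point, as the Hammond postulate. Within 2 points of the median of this step's class: there lie eight of ten or more of its steps, and so much a next step of the class has to allow for.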